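`FC(F)(F)Oc1co[c:7]([N:5]=[N+:6]=[N-:8])[n:1]1>>FC(F)(F)Oc1co[c:7]2[n:5][n:6][n:8][n:1]12`

`c1c[n:1][c:7]([N:5]=[N+:6]=[N-:8])o1>>c1c[n:1]2[n:8][n:6][n:5][c:7]2o1`

Taken from left to right as drawn, the one reaction is an azide-tetrazole ring closure and so is the other.

One change separates the two drawings: the trifluoromethoxy member has a trifluoromethoxy group where the hydrogen member has a hydrogen atom. The left-hand side of each reaction is an oxazole ring with an open azide chain on C7, running N5, N6, N8; C7 is the ring carbon between N1 and the ring oxygen. The right-hand side of each is a bicyclic molecule: a new five-membered tetrazole ring of C7, N5, N6, N8 and N1, fused to the oxazole ring along C7-N1. For both members, the new bond is N1-N8, and it closes that ring. No bond breaks as drawn. C7-N5 gains double-bond character, and C7-N1 and N5-N6 each drop to a single bond. The formal charges on N6 and N8 on the left-hand side are gone on the right-hand side. N8, a chain end bonded to N6 alone on the left, has N1 as a second neighbour on the right, and N1 becomes the ring-fusion atom shared with C7. The changed group stands on the ring carbon bonded to N1, on both sides of both reactions: next to an atom whose bonds change, and on none of those atoms itself.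

Lower means further towards the negative; at 1.0 kcal/mol or less apart, two reaction energies are too close to call; in the solvent model no structure is relaxed again: reactants and products stand as optimised in the gas phase; a reaction energy is, for both members, the difference between the reactant and the product, each at its lowest located minimum, left-hand side subtracted from right-hand side; only the medium changes; the reaction energies stay electronic and at B3LYP-D3(BJ)/def2-SVP.

The reaction energies in the gas phase are 21.7 kcal/mol (the trifluoromethoxy member) and 15.4 kcal/mol (the hydrogen member); the difference comes to 6.3 kcal/mol, and the lower value belongs to the hydrogen member.

Taken in a conductor-like polarizable continuum model of acetonitrile, the reaction energy is 16.5 kcal/mol in the trifluoromethoxy member's case and 9.2 kcal/mol in the hydrogen member's: the hydrogen member is lower in reaction energy by 7.3 kcal/mol.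

On paper, the hydrogen member's reaction forwards and the trifluoromethoxy member's backwards add up to an exchange, whose energy is the hydrogen member's reaction energy less the trifluoromethoxy member's.

Putting the conductor-like model of acetonitrile in place of the gas phase shifts the trifluoromethoxy member's reaction energy by -5.2 kcal/mol and the hydrogen member's by -6.2 kcal/mol: the difference goes from -6.3 kcal/mol to -7.3 kcal/mol, a change of 1.0 kcal/mol.

Within the class (217 counted pairs from 176 reactions), signs aside, the median is 5.8 kcal/mol for a reaction energy's shift and 0.4 kcal/mol for a difference's change, and 0.7 kcal/mol bounds the change in eight pairs out of ten; ranking is possible in the gas phase for 57 pairs: in the conductor-like model of acetonitrile the ranking comes out the same in 43, opposite in none, too close to call in 14; that count includes this pair.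

If a further pair from the class is to be judged, take the difference in the conductor-like model of acetonitrile to be its value in the gas phase: within 0.7 kcal/mol of that value eight times out of ten; the lower member stays the lower in 43 of 57 pairs that can be ranked; the 0.4 kcal/mol of a difference compares with 5.8 kcal/mol for a reaction energy on its own: at least double; the accuracy of the continuum model is not what these counts test.

Carried over unchanged, this pair's difference would be off by 1.0 kcal/mol, outside the 0.7 kcal/mol allowed; the hydrogen member stays the lower member, in the gas phase and in the conductor-like model of acetonitrile.

How often such an estimate holds was counted on some computed cases of the class; for further cases it may hold less often.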